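`CCO[C:1]1=[CH:6][CH:5]=[CH:9][C@@:3]1(C)[C:7](=O)OC`

One carbon-carbon bond has to be made, C7-C9, and one has to be broken, C7-C3, in the reaction `CCO[C:1]1=[CH:6][CH:5]=[CH:9][C@@:3]1(C)[C:7](=O)OC>>CCO[C:1]1=[C:3](C)[C@H:9]([C:7](=O)OC)[CH:5]=[CH:6]1`. As drawn, from left to right, this step is a [1,5]-sigmatropic shift of an acyl group around a cyclopentadiene ring. The reactant `CCO[C:1]1=[CH:6][CH:5]=[CH:9][C@@:3]1(C)[C:7](=O)OC` contains a five-membered carbon ring whose atoms run C1, C6, C5, C9, C3 and back to C1, with C3 as its one saturated member. The two ring double bonds are C6-C1 and C9-C5, and the single bond C5-C6 joins them. C3 is a quaternary stereocentre: beyond its ring neighbours C1 and C9 it bears a methyl group and a methoxycarbonyl group, attached through the carbonyl carbon C7. C1 bears an ethoxy group through oxygen, while C6, C5 and C9 each bear one hydrogen. The ester group stays intact on both sides of the arrow, and its carbon C7 changes partner, from C3 to the neighbouring ring atom C9. The atoms C3 and C9 remain joined by a single ring bond. No hydrogen passes from one atom to another. Within the ring, C3-C1 rises to a double bond and C5-C6 rises to a double bond, while C6-C1 drops to a single bond and C9-C5 drops to a single bond. The product `CCO[C:1]1=[C:3](C)[C@H:9]([C:7](=O)OC)[CH:5]=[CH:6]1` has C9 as its saturated ring member and new stereocentre, bearing the ester group and one hydrogen. C3 keeps the methyl group and is now doubly bonded to C1, which keeps the ethoxy group. Both barriers are electronic energies in the gas phase, counted from the reactant at its lowest located minimum, on geometries from B3LYP-D3(BJ)/def2-SVP. At B3LYP-D3(BJ)/def2-SVP this step's barrier is 30.0 kcal/mol, at B3LYP-D3(BJ)/def2-TZVP 31.6 kcal/mol: a move by +1.6 kcal/mol. Among the 136 steps of its class computed alike the median move is +0.3 kcal/mol; between -0.4 kcal/mol and +0.8 kcal/mol lie eight of ten: this step lies over the upper end of that span. A small median move, +0.3 kcal/mol: what counts on a next step of this class computed alike is the allowance, 0.7 kcal/mol around the barrier at B3LYP-D3(BJ)/def2-SVP with the median added: it held in eight of ten or more of these steps. For this step the sum did not come within the allowance: 30.3 kcal/mol, 1.3 kcal/mol from its barrier at B3LYP-D3(BJ)/def2-TZVP; taken as it is, the barrier at B3LYP-D3(BJ)/def2-SVP misses that at B3LYP-D3(BJ)/def2-TZVP by 1.6 kcal/mol; this step is itself among the 136 steps counted.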